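`C[C@@]12CCC([C@@](C)(O)CO)=C[C@]1([C:3](C)=[O:1])[C@H](O)CC2.[RuH2:6]<-1<-2(<-[P](CC[NH:5]2CC[P]1(C)C)(C)C)<-[C-]#[O+]`

The organic partner is a methyl ketone. Its carbonyl carbon C3 carries O1 and a methyl group, and C3 is bonded to a ring-fusion carbon of a fused carbocycle made of a six-membered and a five-membered ring. The other fusion carbon bears a methyl group, the five-membered ring bears a hydroxyl group on the carbon next to the acetyl-bearing fusion carbon, and the six-membered ring holds an alkene that carries a diol side chain.

The step is drawn as `C[C@@]12CCC([C@@](C)(O)CO)=C[C@]1([C:3](C)=[O:1])[C@H](O)CC2.[RuH2:6]<-1<-2(<-[P](CC[NH:5]2CC[P]1(C)C)(C)C)<-[C-]#[O+]>>C[C@@]12CCC([C@@](C)(O)CO)=C[C@]1([C@@H:3](C)[O-:1])[C@H](O)CC2.[RuH+:6]<-1<-2(<-[P](CC[NH:5]2CC[P]1(C)C)(C)C)<-[C-]#[O+]`. Both energies and geometries were taken from a neural network potential named OrbMol v2. Turning to the metal partner, in the starting complex Ru6 holds carbon monoxide and an amine pincer with two dimethylphosphino arms. Each phosphorus is joined to N5 through an ethane bridge, and with Ru6 these bridges form a pair of five-membered chelate rings. In the drawing an arrow marks a bond for which the ligand gives both electrons. N5 carries H5, while Ru6 carries H6 and a second, unnamed hydrogen, which stays on the metal throughout the drawing.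

In the drawing C3-H6 forms while Ru6-H6 breaks. In kind, the step is a hydride transfer from ruthenium to a carbonyl carbon, which gives an ion pair. In the final drawing, O1 carries the negative charge, Ru6 carries the positive charge, and C3 bears O1, the former H6, the methyl group and the ring-fusion carbon. The two molecules make up a single complex at the start.

The drawing leaves several matters open. How far has H6 travelled at the saddle point? Does the carbonyl group still look intact there? What is the relation between H5 and O1 along the way? Does H6 part from the metal entirely at the end, and does H5 leave N5?

No bond lengths are given for the start and the end, as too few were checked. At the transition state C3-H6 measures 1.57 Å, and Ru6-H6 stands at 1.76 Å at the saddle point. The angle Ru6-H6-C3 is 148° at the saddle. O1-C3 is 1.25 Å in the transition state. O1···H5 is 2.02 Å at the saddle point, and N5-H5 is 1.03 Å in the transition structure. The angle N5-H5-O1 is 138° at the saddle. Ru6-N5 reads 2.19 Å at the saddle point. It is not drawn, but at the end H6 is still held by Ru6 as well. At the end H5 is still on N5 and holds O1, and the two ions lie together as a pair.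

Now for the energies. OrbMol v2 approximates ωB97M-V/def2-TZVPD, and a small network trained at this level on similar steps corrected the electronic energies. Electronic energies include no zero-point energy, and a hydrogen moves in this step. The scale is gas-phase electronic energy, from the starting form. The path crosses a saddle point 11.8 kcal/mol above the start. The start is one located arrangement of the partners, in one conformer, which need not be the lowest. Counted from the start, the final form is 9.8 kcal/mol higher, and this end form faces a barrier of 2.0 kcal/mol for the way back. One barrier of the step, forward or back, lies near the method's error.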